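A forecaster working blind could see the structures of the step `CC(=O)C[S:7]C.CC(=O)[CH2:2][Br:9]>>CC(=O)C[S@@+:7](C)[CH2:2]C(C)=O.[Br-:9]`, the bonds that change, the level and the medium, and it could see no number of the calculation. The step drawn here, read from left to right, is a bimolecular alkylation of a sulfide by an alkyl halide to a sulfonium salt. Partner A is `C[S:7]CC(C)=O`, which bears S7, and partner B is `CC(=O)[CH2:2][Br:9]`, which bears C2 and Br9. In partner A, S7 carries a methyl group and a methylene group bonded to a carbonyl carbon. In partner B, C2 stands between a carbonyl carbon and Br9. S7-C2 forms and C2-Br9 breaks, so two neutral molecules give a sulfonium cation and a bromide anion.

The forecaster reasoned that S7 would attack C2 from the side opposite Br9. It reasoned that the neighbouring carbonyl group would ease this backside attack and that bromide would leave readily. The forecaster judged sulfur and bromide to be a well-matched soft pairing. The carbonyl group on the far side of S7 was thought to make the sulfur somewhat less nucleophilic, which should push the barrier up a little. A polar medium should stabilise the transition state of a charge-separating step, and that should also keep the barrier in check. The forecaster inferred a figure for the barrier from these opposing effects. The forecaster pictured C2-Br9 as stretched beyond its normal length at the transition state. S7-C2 was thought to be still long there beside the same bond in the product. The forecaster reasoned that a transition state making an ion pair from neutrals in a polar medium should lie roughly midway, and it concluded that the transition state would be central.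

The path runs in one stage. Among the frontier orbitals of the two molecules, the gap from the HOMO of partner B to the LUMO of partner A at B3LYP-D3(BJ)/ma-def2-SVP (with p functions on hydrogen), 6.5 eV, is larger than the gap from the HOMO of partner A to the LUMO of partner B at B3LYP-D3(BJ)/ma-def2-SVP (with p functions on hydrogen), 4.5 eV. How long are the two bonds at the saddle point? The forming bond appears in the optimised structure as S7-C2 measuring 2.42 Å at the transition state, set beside S7-C2 measuring 1.82 Å at the product end of the path. The blind forecast of 2.40 Å for S7-C2 at the transition state is 0.02 Å shorter than the calculated value and counts as a hit. For the leaving bromine, the path runs through C2-Br9 measuring 1.98 Å at the reactant end of the path and C2-Br9 measuring 2.50 Å at the transition state. The forecast of 2.50 Å for C2-Br9 is exactly the calculated value and counts as a hit.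

How far have the two bonds come at that point? Throughout, by bond order is meant the Wiberg bond order in the IAO basis, by charge the IAO charge, at B3LYP-D3(BJ)/ma-def2-SVP (with p functions on hydrogen). The saddle point carries S7-C2 with a bond order of 0.41 at the transition state and C2-Br9 with a bond order of 0.42. S7-C2 has made 42% of its change in bond order, and C2-Br9 has made 56% of its change in bond order. The two forming and breaking bonds have made 49% of their change in bond order on average. The sulfur end of the path runs from 0.07 e on S7 at the reactant end of the path to 0.35 e on S7 at the transition state. The bromine end runs from -0.09 e on Br9 at the reactant end of the path to -0.56 e on Br9 at the transition state. Between the two molecules, partner A has given up 0.42 e of charge at the transition state, and partner B has taken up 0.42 e of charge at the transition state. As to the look of the saddle point, the blind forecast that the transition state would be central holds: the transition state is central.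

For the energies of the step, the level is ωB97M-V/def2-TZVP//B3LYP-D3(BJ)/ma-def2-SVP (with p functions on hydrogen) in a conductor-like polarizable continuum model of acetonitrile and the energies are given in electronic energy, unless something else is named; a barrier is counted from the complex of the two partners; the geometries were optimised in that medium too. The step comes out with a -5.4 kcal/mol reaction energy in electronic energy between the minima at the two ends of the path at ωB97M-V/def2-TZVP//B3LYP-D3(BJ)/ma-def2-SVP (with p functions on hydrogen) in a conductor-like polarizable continuum model of acetonitrile. With the saddle point and the minima on both sides kept as optimised at B3LYP-D3(BJ)/ma-def2-SVP (with p functions on hydrogen), the barrier in electronic energy above the complex of the two partners in a conductor-like polarizable continuum model of acetonitrile comes to 12.2 kcal/mol at B3LYP-D3(BJ)/ma-def2-SVP (with p functions on hydrogen), 12.0 kcal/mol at B3LYP-D3(BJ)/def2-TZVP, 14.3 kcal/mol at PBE0-D3(BJ)/def2-TZVP, 19.4 kcal/mol at ωB97X-D/def2-TZVP and 18.9 kcal/mol at ωB97M-V/def2-TZVP. The blind forecast of 15.0 kcal/mol for the barrier in electronic energy above the complex of the two partners at ωB97M-V/def2-TZVP//B3LYP-D3(BJ)/ma-def2-SVP (with p functions on hydrogen) in a conductor-like polarizable continuum model of acetonitrile lies 3.9 kcal/mol under the calculated value.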